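`COC(=O)[C:7](C)=[N+:3]=[N-:9].C[CH:5]=[S:4]`

The question: how high is the barrier of the step below, and how far does that number differ from one level of theory to another?

In one reactant C7 carries a methyl group and the ester group, and it is doubly bonded to N3, which is doubly bonded to the terminal N9; N3 bears the formal positive charge and N9 the formal negative charge. In the other reactant C5 carries a methyl group and a hydrogen and is doubly bonded to S4. The reaction as drawn is `COC(=O)[C:7](C)=[N+:3]=[N-:9].C[CH:5]=[S:4]>>COC(=O)[C@:7]1(C)[N:3]=[N:9][C@@H:5](C)[S:4]1`. As drawn, from left to right, this step is a 1,3-dipolar cycloaddition of a diazo compound to a thiocarbonyl group.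

Two bonds form, C7-S4 and N9-C5, and the product is a five-membered ring of C7, N3, N9, C5 and S4. C7-N3 drops to a single bond. S4-C5 drops to a single bond as well. In the product S4 links C7 and C5 on one side of the ring, and N3 and N9 link them on the other; C7 keeps its methyl and ester groups, and C5 keeps its methyl group and its hydrogen.

At the saddle point the reacting atoms form a ring of five atoms. That saddle point and the minima on both sides were optimised at B3LYP-D3(BJ)/def2-SVP, and every other level here is a single point on those geometries. Three questions are open. How high does the saddle point stand? What does the choice of starting point do to the count? What do the other levels give for this same saddle point?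

Unless something else is named, an energy here is an electronic energy at B3LYP-D3(BJ)/def2-SVP in the gas phase and a barrier is counted from the separated molecules. For this saddle point the calculation gives a 1.6 kcal/mol barrier above the separated molecules, in electronic energy at B3LYP-D3(BJ)/def2-SVP in the gas phase. A second starting point gives a 9.0 kcal/mol barrier above the complex of the two partners, in electronic energy at B3LYP-D3(BJ)/def2-SVP in the gas phase. Counted from the complex of the two partners the barrier in electronic energy at B3LYP-D3(BJ)/def2-SVP in the gas phase is 7.4 kcal/mol higher than counted from the separated molecules. One caution: in a basis of this size each partner borrows the other's basis functions once the two are close, which lowers the complex and the transition state by a few kcal/mol against the separated molecules (basis-set superposition).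

What is the energy of the whole step? The answer for the two sides is a reaction energy that comes to -26.3 kcal/mol between the separate, relaxed molecules of the two sides, in electronic energy at B3LYP-D3(BJ)/def2-SVP in the gas phase.

Now the single points. What does M06-2X/6-31G(d) give for the same saddle point? Its answer is a 3.5 kcal/mol barrier above the separated molecules, in electronic energy at M06-2X/6-31G(d)//B3LYP-D3(BJ)/def2-SVP in the gas phase. For the whole step it gives a reaction energy that comes to -33.6 kcal/mol between the separate, relaxed molecules of the two sides, in electronic energy at M06-2X/6-31G(d)//B3LYP-D3(BJ)/def2-SVP in the gas phase. With B3LYP-D3(BJ)/def2-SVP as the reference, M06-2X/6-31G(d)//B3LYP-D3(BJ)/def2-SVP gives a barrier, counted from the separated molecules, that is 1.9 kcal/mol higher, in electronic energy in the gas phase.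

The remaining level is ωB97X-D/def2-SVP. For the saddle point its single point comes to a 5.6 kcal/mol barrier above the separated molecules, in electronic energy at ωB97X-D/def2-SVP//B3LYP-D3(BJ)/def2-SVP in the gas phase. The whole step stands at a reaction energy that comes to -30.7 kcal/mol between the separate, relaxed molecules of the two sides, in electronic energy at ωB97X-D/def2-SVP//B3LYP-D3(BJ)/def2-SVP in the gas phase. With B3LYP-D3(BJ)/def2-SVP as the reference, ωB97X-D/def2-SVP//B3LYP-D3(BJ)/def2-SVP gives a barrier, counted from the separated molecules, that is 4.0 kcal/mol higher, in electronic energy in the gas phase.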